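`CC(=O)[C:9](C)=[N+:7]=[N-:1].C[C:4]#[C:6]c1cccnc1`

The ring at the centre of this case has five atoms, C9, N7, N1, C6 and C4, and the reaction as drawn is `CC(=O)[C:9](C)=[N+:7]=[N-:1].C[C:4]#[C:6]c1cccnc1>>CC(=O)[C@@:9]1(C)[N:7]=[N:1][C:6](c2cccnc2)=[C:4]1C`. The step drawn here, read from left to right, is a 1,3-dipolar cycloaddition of a diazo compound to an alkyne.

Consider the partners in turn. The diazo compound `CC(=O)[C:9](C)=[N+:7]=[N-:1]` carries a methyl group and an acetyl group on C9. C9 is joined to N7, and N7 is joined to the terminal atom N1. The formal charges are drawn as plus on N7 and minus on N1. In the alkyne `C[C:4]#[C:6]c1cccnc1`, a triple bond joins C4 and C6, with a methyl group on C4 and a pyridine ring on C6.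

The drawing pairs these atoms in one way: the methyl-bearing carbon C4 is joined to C9, and the pyridine-bearing carbon C6 is joined to N1. Two bonds form, C9-C4 and N1-C6, and they close the ring of `CC(=O)[C@@:9]1(C)[N:7]=[N:1][C:6](c2cccnc2)=[C:4]1C`. In that structure C9 carries four different substituents: the methyl group, the acetyl group, N7 and C4. C9-N7 is drawn double in the diazo compound and single in the ring. C4-C6 is drawn triple in the alkyne and double in the ring. The formal charges of the two nitrogens are gone from the drawing of the ring, and the acetyl group and the pyridine ring keep their drawn connections.

What remains open is the course of the path between these structures: the position of its transition state and its energy profile. Energies are given in electronic energy at B3LYP-D3(BJ)/def2-SVP in the gas phase and a barrier is counted from the complex of the two partners, unless something else is named. Bond orders are Wiberg bond orders in the IAO basis and charges are IAO charges.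

Where does the transition state lie? 34% of the stretch of the path in which the bonds change lies before the transition state. How far have the two forming bonds come at that point? Early or late is judged here by the bond orders: on average the two forming bonds have come 27% of their way at the transition state (early under 40%, late over 60%), which makes it early; the place on the way, in per cent of the stretch, is a second measure. The path has a single stage.

How high does the transition state stand? The calculation gives a barrier that comes to 24.4 kcal/mol in electronic energy above the complex of the two partners at B3LYP-D3(BJ)/def2-SVP in the gas phase. Beside it stands a barrier that comes to 25.7 kcal/mol in electronic energy above the complex of the two partners at ωB97M-V/def2-TZVP//B3LYP-D3(BJ)/def2-SVP in the gas phase.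

Beyond the transition state, the pairs to watch are C9 with C4 and N1 with C6. 48% into the stretch of the path in which the bonds change, the electronic energy at B3LYP-D3(BJ)/def2-SVP in the gas phase stands at 21.5 kcal/mol above the complex of the two partners; C9-C4 is 2.11 Å long (bond order 0.48), N1-C6 is 2.09 Å long (0.46). Then C9-C4 and N1-C6 are the bonds to read once again. 97% into that stretch the energy stands at -22.0 kcal/mol; C9-C4 is 1.58 Å long (bond order 0.95), N1-C6 is 1.57 Å long (0.98).

From the point at 97% of that stretch the energy has 13.7 kcal/mol yet to fall to the minimum at the product end of the path. The step as a whole carries a reaction energy that comes to -35.7 kcal/mol in electronic energy between the minima at the two ends of the path at B3LYP-D3(BJ)/def2-SVP in the gas phase.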